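`N#Cc1ccc(C[CH2:9][C:3](=O)[CH:4]=[N+:6]=[N-:7])cc1`

Which bonds among C9, C3, C4 and N6 have to be made and broken in `N#Cc1ccc(C[CH2:9][C:3](=O)[CH:4]=[N+:6]=[N-:7])cc1>>N#Cc1ccc(C[CH2:9][CH:4]=[C:3]=O)cc1.[N:6]#[N:7]`?

As drawn, from left to right, this step is a Wolff rearrangement.

One bond forms and two break: C9-C4 forms, C9-C3 breaks and C4-N6 breaks. The carbon C9 is bonded to C3 on the left of the arrow and to C4 on the right.

What does the reactant carry around these atoms? The single molecule `N#Cc1ccc(C[CH2:9][C:3](=O)[CH:4]=[N+:6]=[N-:7])cc1` has a six-membered benzene ring with a cyano group at one position and a two-carbon chain at the opposite position. Of the two methylene groups in that chain, the one away from the ring is C9, and it is bonded to the carbonyl carbon C3. C3 bears the ketone oxygen and is bonded to C4. C4 bears one hydrogen and the diazo group, in which N6 is bonded to C4 and N7 is the terminal atom. As drawn, N6 has a formal positive charge and N7 a formal negative charge.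

Which bonds change order as drawn? C3-C4 is single in the reactant and rises to a double bond. N6-N7 is double in the reactant and rises to a triple bond.

What is new in the products? The main product, `N#Cc1ccc(C[CH2:9][CH:4]=[C:3]=O)cc1`, is a ketene: C4 is double-bonded to C3, and C3 is double-bonded to oxygen. C4 now bears C9 and its hydrogen, and C3 has no bond to any chain carbon but C4. The second product, `[N:6]#[N:7]`, is dinitrogen, formed from N6 and N7, and neither atom has a formal charge.

What stays as it was? The cyano group, the benzene ring and the methylene group on the ring are the same on both sides of the arrow.

Counted from the reactant at its lowest located minimum; in this class one molecule passes through the saddle point; all at B3LYP-D3(BJ)/def2-SVP, geometries and harmonic frequencies too, as an ideal gas at 298.15 K and 1 atm. From electronic to Gibbs free energy a barrier adds three changes: zero-point energy, thermal enthalpy, and entropy times minus the temperature. The barrier goes from 43.9 kcal/mol in electronic energy to 39.0 kcal/mol in free energy: by -4.9 kcal/mol. The entropy term alone comes to -1.9 kcal/mol: a single molecule keeps its translation and nearly all its rotation on the way to the saddle point. In the 104 reactions counted for this class the median correction is -4.9 kcal/mol, four in five from -5.6 kcal/mol to -3.6 kcal/mol; here it lies inside that range. A margin of 1.3 kcal/mol around the electronic barrier less 4.9 kcal/mol took in at least four in five of these reactions: keep it for a further reaction. 43.9 kcal/mol less 4.9 kcal/mol leaves 39.0 kcal/mol; computed: 39.0 kcal/mol; the gap, 0.0 kcal/mol, lies inside the margin. With the geometries unchanged, a better level, ωB97M-V/def2-TZVP, gives this step an electronic barrier of 33.5 kcal/mol.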